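What changes in this molecule, bond by bond, and what stands on each side of the arrow?

The groups at the reacting atoms can be read straight from the drawing: `C[C:1](C)([S@@+:7](c1cccc([N+](=O)[O-])c1)[CH2-:5])[CH3:6]>>O=[N+]([O-])c1cccc([S:7][CH3:5])c1.C[C:1](C)=[CH2:6]`.

As drawn, from left to right, this step is an alpha',beta elimination of a free sulfonium ylide over five centres, the ylide carbon taking the beta hydrogen, giving an alkene and a sulfide.

On the left stands one molecule with the sulfur S7 at its centre. Three groups sit on this sulfur: the methylene carbon C5, a benzene ring with a nitro group meta to the sulfur, and C1. S7 carries a formal positive charge and its neighbour C5 a formal negative charge. C1 bears two methyl groups and a third carbon, C6, which is a methyl group as well, and H6 is one of the three hydrogens on C6. C5 has two hydrogens of its own.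

On the right stand two neutral molecules. One is a sulfide, in which S7 bears the nitro-substituted ring and C5, and C5 is now a methyl carbon with three hydrogens. The other is an alkene of four carbons: C1 with its two methyl groups, joined to C6, which is now a methylene end.

One bond forms and two break. H6-C5 is new on the product side, and H6-C6 is gone: H6 passes from C6 to C5. C1-S7 is gone too, and its loss separates the two product molecules. C6-C1 rises to a double bond. S7 has two carbon partners in the sulfide, where it had three in the ylide, and the formal charges on S7 and C5 are gone.

One set of geometries, optimised at B3LYP-D3(BJ)/def2-SVP, serves both levels; a reaction energy is the difference between the separate, relaxed molecules of the two sides; all energies are electronic energies in the gas phase.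

At B3LYP-D3(BJ)/def2-SVP this step's reaction energy is -34.0 kcal/mol; at ωB97M-V/def2-TZVP it is -31.0 kcal/mol; that is a shift of +3.0 kcal/mol.

Among the 62 steps counted for this class, the shift has its median at +2.9 kcal/mol; +0.6 kcal/mol to +4.4 kcal/mol holds eight of ten; this step, one of those counted, lies inside that span.

Given a further step of the class, its reaction energy at B3LYP-D3(BJ)/def2-SVP plus 2.9 kcal/mol stands for the one at ωB97M-V/def2-TZVP, with a margin of 2.3 kcal/mol, as far as that span reaches from the median; such a margin covers the move from one level to the other and says nothing of the error left at the second; in this class the margin exceeds half of the median shift (2.3 kcal/mol against 2.9 kcal/mol): eight of ten counted steps shift the same way, by anything from +0.6 kcal/mol to +4.4 kcal/mol, so the rule gives the direction rather than the size.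

On this step: -34.0 kcal/mol plus 2.9 kcal/mol gives -31.1 kcal/mol; the value computed at ωB97M-V/def2-TZVP is -31.0 kcal/mol, a gap of 0.1 kcal/mol, inside the margin; the rule aside, 3.0 kcal/mol separates the value at B3LYP-D3(BJ)/def2-SVP from the value at ωB97M-V/def2-TZVP.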